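`C[C:8](=[O:5])[C:1](c1cccnc1)=[C:4]=[O:6].C1C[C:3](=[O:2])C1`

We want two new bonds on this board, O5-C3 and C4-O2, in `C[C:8](=[O:5])[C:1](c1cccnc1)=[C:4]=[O:6].C1C[C:3](=[O:2])C1>>C[C:8]1=[C:1](c2cccnc2)[C:4](=[O:6])[O:2][C:3]2(CCC2)[O:5]1`. Nothing drawn breaks outright, and no atom leaves. Instead, C3-O2 drops to a single bond, O5-C8 drops to a single bond, C1-C4 drops to a single bond, and C8-C1 rises to a double bond.

As drawn, from left to right, this step is a [4+2] cycloaddition of an alpha-oxoketene with a carbonyl compound to a 1,3-dioxin-4-one.

Now we ask what stands between the two ends. How high is the saddle point, and high in which sense? When one of us says the barrier, which number does that person mean?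

We need a convention before any number: unless something else is named, an energy here is an electronic energy at ωB97M-V/def2-TZVP on geometries from B3LYP-D3(BJ)/def2-SVP in the gas phase, and a barrier is counted from the separated molecules. On that footing the saddle point carries a barrier in electronic energy above the separated molecules at ωB97M-V/def2-TZVP//B3LYP-D3(BJ)/def2-SVP in the gas phase that comes to 3.9 kcal/mol.

Now we walk through the kinds of energy, one at a time, keeping the same saddle point on the board. Zero-point energy comes first, and with it the step has a barrier in electronic energy with zero-point energy above the separated molecules at ωB97M-V/def2-TZVP//B3LYP-D3(BJ)/def2-SVP in the gas phase that comes to 5.5 kcal/mol. Written as a shift, going from electronic energy to electronic energy with zero-point energy at B3LYP-D3(BJ)/def2-SVP in the gas phase raises the barrier, counted from the separated molecules, by 1.6 kcal/mol.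

Next is enthalpy. The enthalpy of activation is the enthalpy of the saddle point minus the enthalpy of the separated molecules, with the zero-point and thermal energy of their vibrations and other motions counted in. In enthalpy the step stands at a barrier in enthalpy above the separated molecules at ωB97M-V/def2-TZVP//B3LYP-D3(BJ)/def2-SVP in the gas phase that comes to 4.9 kcal/mol. As a shift, going from electronic energy to enthalpy at B3LYP-D3(BJ)/def2-SVP in the gas phase moves the barrier, counted from the separated molecules, by 1.0 kcal/mol, which counts as about the same.

Free energy is the next kind on the board. Its harmonic form gives a barrier in free energy (harmonic, 1 atm) above the separated molecules at ωB97M-V/def2-TZVP//B3LYP-D3(BJ)/def2-SVP in the gas phase that comes to 19.2 kcal/mol. As a shift, going from electronic energy to free energy (harmonic, 1 atm) at B3LYP-D3(BJ)/def2-SVP in the gas phase raises the barrier, counted from the separated molecules, by 15.3 kcal/mol.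

What about the low modes? With the treatment after Grimme, the saddle point has a barrier in free energy (low modes after Grimme, 1 atm) above the separated molecules at ωB97M-V/def2-TZVP//B3LYP-D3(BJ)/def2-SVP in the gas phase that comes to 19.3 kcal/mol.

And the standard state? For the other standard state, the harmonic form carries a barrier in free energy (harmonic, 1 M) above the separated molecules at ωB97M-V/def2-TZVP//B3LYP-D3(BJ)/def2-SVP in the gas phase that comes to 17.3 kcal/mol. With Grimme's low modes on that same standard state, we arrive at a barrier in free energy (low modes after Grimme, 1 M) above the separated molecules at ωB97M-V/def2-TZVP//B3LYP-D3(BJ)/def2-SVP in the gas phase that comes to 17.4 kcal/mol.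

Where does the step lead? The path ends with a reaction energy of -21.3 kcal/mol in electronic energy between the minima at the two ends of the path at B3LYP-D3(BJ)/def2-SVP in the gas phase. The step also shows a reaction energy of -23.0 kcal/mol in electronic energy between the minima at the two ends of the path at ωB97M-V/def2-TZVP//B3LYP-D3(BJ)/def2-SVP in the gas phase.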